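`C[C:5]1(C)[O:2][CH:7]=[C:4]1C=O>>C[C:5](C)=[C:4](C=O)[CH:7]=[O:2]` and `C[C:5]1(C)[O:2][CH:7]=[C:4]1F>>C[C:5](C)=[C:4](F)[CH:7]=[O:2]`. The pair shown is made of two reactions of a single class: from left to right as drawn, a four-electron ring opening of a 2H-oxete each time. Common to the formyl member and the fluoro member is the core of the left-hand side: a four-membered ring of one oxygen and three carbons, with one double bond. In that ring, O2 is bonded to C5 and C7, C7 is doubly bonded to C4, and C4 is bonded to C5, which carries two methyl groups. The right-hand side of each reaction is an open chain. O2-C5 breaks. C7-C4 drops to a single bond, O2-C7 rises to a double bond, and C4-C5 rises to a double bond. The one group changed stands on C4, an atom whose bonds change, on both sides: a formyl group in the formyl member, a fluorine atom in the fluoro member. On the right-hand side, C4 also bears the new formyl group made of C7 and O2, next to the changed group. Which member has the lower, that is the more negative, reaction energy is said only for differences above 1.0 kcal/mol; one definition serves both members: right-hand side less left-hand side, taken between the reactant and the product, each at its lowest located minimum; structures are not part of the comparison: reactants and products are those optimised at B3LYP-D3(BJ)/def2-SVP for both levels; the four reaction energies are electronic energies, computed for the gas phase. At B3LYP-D3(BJ)/def2-SVP the formyl member shows a reaction energy of -18.8 kcal/mol, the fluoro member one of -32.5 kcal/mol, so that the fluoro member lies 13.7 kcal/mol lower. The reaction energies at B3LYP-D3(BJ)/def2-TZVP are -18.1 kcal/mol (the formyl member) and -32.8 kcal/mol (the fluoro member); the fluoro member's reaction energy is the lower of the two, by 14.7 kcal/mol. Subtracting the formyl member's reaction energy from the fluoro member's gives the energy of a formal exchange: the fluoro member's reaction forwards, the formyl member's backwards. On going from B3LYP-D3(BJ)/def2-SVP to B3LYP-D3(BJ)/def2-TZVP the reaction energy of the formyl member shifts by +0.7 kcal/mol, the one of the fluoro member by -0.3 kcal/mol: the difference goes from -13.7 kcal/mol to -14.7 kcal/mol, a change of 1.0 kcal/mol. From 264 reactions of this class 368 pairs were formed and counted: a pair's difference changes by a median of 0.6 kcal/mol, against 0.9 kcal/mol for a reaction energy alone, both as sizes; in eight pairs out of ten the change is 1.2 kcal/mol or less; ranking is possible at B3LYP-D3(BJ)/def2-SVP for 303 pairs: at B3LYP-D3(BJ)/def2-TZVP the ranking comes out the same in 286, opposite in none, too close to call in 17; this pair was itself counted. In the case of one more pair from this class, take the difference as it stands at B3LYP-D3(BJ)/def2-SVP and use that value at B3LYP-D3(BJ)/def2-TZVP: eight pairs out of ten stay within 1.2 kcal/mol; in 286 of the 303 ranked pairs the lower member stays the same; the 0.6 kcal/mol of a difference compares with 0.9 kcal/mol for a reaction energy on its own: larger, though not double; the 1.2 kcal/mol reflects how the differences scatter, not how accurate either level is. This pair: a change of 1.0 kcal/mol in the difference, within the 1.2 kcal/mol that covers eight pairs in ten; the fluoro member stays the lower member, at B3LYP-D3(BJ)/def2-SVP and at B3LYP-D3(BJ)/def2-TZVP.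

How often such an estimate holds was counted on some computed cases of the class; for further cases it may hold less often.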